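`FC(F)(F)c1ccc([C:8]#[CH:1])cc1.C[S:5][OH:4]>>C[S@:5](/[CH:1]=[CH:8]/c1ccc(C(F)(F)F)cc1)=[O:4]`

`FC(F)(F)[C:8]#[CH:1].C[S:5][OH:4]>>C[S@@:5](/[CH:1]=[CH:8]/C(F)(F)F)=[O:4]`

As drawn, from left to right, either reaction is a syn addition of a sulfenic acid to an alkyne over five centres, giving the vinyl sulfoxide.

The single change between the two structures is the group on C8: a 4-(trifluoromethyl)phenyl group in the 4-(trifluoromethyl)phenyl member and a trifluoromethyl group in the trifluoromethyl member. C8 gains a bond in the reaction, and the varied group is attached to it directly. In the 4-(trifluoromethyl)phenyl member, the atom attached to C8 is a carbon of a benzene ring, and a trifluoromethyl group stands para to that carbon. In the trifluoromethyl member, the atom attached to C8 is the carbon of the trifluoromethyl group, which bears three fluorine atoms. Each alkyne is terminal: C1 carries one hydrogen and is joined to C8 by a triple bond. The partner in both reactions is the same sulfenic acid, with a methyl group on S5, S5 bonded to O4, and O4 bearing H4. In both reactions C8-H4 forms, C1-S5 forms and O4-H4 breaks. The link between C8 and C1 is drawn as a double bond in the product, and S5 and O4 stay bonded, drawn with a double bond there. Each product is a vinyl sulfoxide: S5 bears the methyl group, O4 and C1, while C8 bears the former H4 and the varied group. The alkene is drawn trans, with S5 and the varied group on opposite sides of the double bond.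

A gap is called only where it is larger than 1.0 kcal/mol; a barrier means, for both members, the height above the separated molecules; each structure is the one optimised at B3LYP-D3(BJ)/def2-SVP, whatever the level of its energy; the kind of energy and the medium stay the same throughout: electronic energy, in the gas phase.

The barriers at B3LYP/def2-SVP are 14.5 kcal/mol for the 4-(trifluoromethyl)phenyl member and 8.2 kcal/mol for the trifluoromethyl member; between the two lies a gap of 6.3 kcal/mol, the trifluoromethyl member being the lower.

At B3LYP-D3(BJ)/def2-SVP one finds a barrier of 9.1 kcal/mol for the 4-(trifluoromethyl)phenyl member and of 3.3 kcal/mol for the trifluoromethyl member; between the two lies a gap of 5.8 kcal/mol, the trifluoromethyl member being the lower.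

The barriers move by -5.4 kcal/mol for the 4-(trifluoromethyl)phenyl member and by -4.9 kcal/mol for the trifluoromethyl member between B3LYP/def2-SVP and B3LYP-D3(BJ)/def2-SVP; taken as the trifluoromethyl member's barrier less the 4-(trifluoromethyl)phenyl member's, the gap is -6.3 kcal/mol at B3LYP/def2-SVP and -5.8 kcal/mol at B3LYP-D3(BJ)/def2-SVP, a move of 0.5 kcal/mol.

Across 212 counted pairs of 169 reactions in this class, 6.9 kcal/mol is the median size of a barrier's move and 0.5 kcal/mol that of a gap's; eight of ten gaps move by 1.2 kcal/mol or less; 98 of the pairs have a gap that is called at B3LYP/def2-SVP: at B3LYP-D3(BJ)/def2-SVP the order is kept in 79 of these, turned round in none and too close to call in 19; the count takes in this pair too.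

Turning to a further pair of the class, the gap at B3LYP-D3(BJ)/def2-SVP is estimated as the gap at B3LYP/def2-SVP, plus or minus 1.2 kcal/mol in eight cases of ten; the barriers themselves move at least twice as far: 6.9 kcal/mol in the median against 0.5 kcal/mol; what is counted is what the change of level does to a pair's gap, not the error of either level.

With 0.5 kcal/mol, the move of this pair's gap lies within the allowance of 1.2 kcal/mol; and the order stands: the lower barrier is the trifluoromethyl member's at B3LYP/def2-SVP and at B3LYP-D3(BJ)/def2-SVP.

How often such an estimate holds was counted on some computed cases of the class; for further cases it may hold less often.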